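How much does the barrier of this step depend on the level of theory?

Let us start with the groups in the reactant, `C[N:3]([C:7]#N)[C@H:5](C)[N:6](C)N`. C5 carries a methyl group and a hydrogen, and it is bonded to both N3 and N6. N3 bears a methyl group and the cyano group, whose carbon is C7. N6 bears a methyl group and an amino group. The whole step, as drawn, is `C[N:3]([C:7]#N)[C@H:5](C)[N:6](C)N>>C/[N:3]=[CH:5]/C.C[N:6](N)[C:7]#N`.

Now compare the two sides of the arrow. The cyano group sits on N3 on the left and on N6 on the right, and the two nitrogens no longer share C5. In bond terms, N6-C7 forms, N3-C7 breaks and C5-N6 breaks. C5-N3 rises to a double bond. The two products are `C/C=N/C` and `CN(N)C#N`. At the saddle point, the reacting atoms form a ring of four atoms.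

The saddle point and the minima on both sides were optimised at B3LYP-D3(BJ)/def2-SVP, and every other level is a single point on those geometries. So your question divides into smaller ones. What does each other level do to the barrier? How high is the barrier at each level? And what becomes of the reaction energy?

For the numbers, one convention applies: the level is B3LYP-D3(BJ)/def2-SVP in the gas phase and the energies are given in electronic energy, unless something else is named; a barrier is counted from the minimum at the reactant end of the path.

Let us take the shifts before the barriers, beginning with the dispersion term. At B3LYP-D3(BJ)/def2-SVP, in electronic energy, the D3(BJ) dispersion term moves the barrier, counted from the minimum at the reactant end of the path, by 0.4 kcal/mol, which counts as about the same.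

Two levels remain. In electronic energy in the gas phase, the change from B3LYP-D3(BJ)/def2-SVP to M06-2X/def2-TZVP//B3LYP-D3(BJ)/def2-SVP raises the barrier, counted from the minimum at the reactant end of the path, by 5.7 kcal/mol. The last one is handled the same way: in electronic energy in the gas phase, the change from B3LYP-D3(BJ)/def2-SVP to ωB97M-V/def2-TZVP//B3LYP-D3(BJ)/def2-SVP raises the barrier, counted from the minimum at the reactant end of the path, by 4.3 kcal/mol.

With the shifts in hand, we can turn to the barriers themselves, in the same order of levels. On the geometries optimised at B3LYP-D3(BJ)/def2-SVP, the saddle point's and those of the minima on both sides, the barrier in electronic energy above the minimum at the reactant end of the path in the gas phase comes to 62.1 kcal/mol at B3LYP-D3(BJ)/def2-SVP, 62.5 kcal/mol at B3LYP/def2-SVP, 67.8 kcal/mol at M06-2X/def2-TZVP and 66.3 kcal/mol at ωB97M-V/def2-TZVP.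

Now for the two ends of the path. What does the reaction energy come to at each of these levels? The geometry's own level comes first, with a reaction energy in electronic energy between the minima at the two ends of the path at B3LYP-D3(BJ)/def2-SVP in the gas phase that comes to 7.8 kcal/mol. Beside it stands a reaction energy in electronic energy between the minima at the two ends of the path at B3LYP/def2-SVP//B3LYP-D3(BJ)/def2-SVP in the gas phase that comes to 4.7 kcal/mol. Next comes a reaction energy in electronic energy between the minima at the two ends of the path at M06-2X/def2-TZVP//B3LYP-D3(BJ)/def2-SVP in the gas phase that comes to 11.2 kcal/mol. The series closes with a reaction energy in electronic energy between the minima at the two ends of the path at ωB97M-V/def2-TZVP//B3LYP-D3(BJ)/def2-SVP in the gas phase that comes to 9.6 kcal/mol.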